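Let us start with what the forecaster could see, and what not. It had the drawn structures, the list of bonds that change, the method and the medium. It had no number from the calculation.

Look at the starting molecule yourself: `C=[C:7](OC(C)=[C:8]=[O:9])[CH2:5][OH:1]`. C7 carries the hydroxymethyl group, that is C5 with O1 and H1, and an ether oxygen links C7 to the methyl-bearing carbon next to C8. What has to happen? C7-C8 forms and closes a ring of four atoms. O9-H1 forms. C5-C7 breaks. O1-H1 breaks. The carbon-oxygen unit C5 and O1 leaves as `[CH2:5]=[O:1]`, and what remains is `C=[C:7]1OC(C)=[C:8]1[OH:9]`. The reacting atoms O1, H1, O9, C8, C7 and C5 make a ring of six atoms at the transition state.

How did the forecast run from there? The forecaster reasoned that a carbon-carbon single bond has to be given up while a small ring is built, so the step should cost energy overall. It reasoned that C7 would be only a weak nucleophile toward C8, since the ether oxygen is shared with the ketene side. The forecaster concluded that the ring closure would release no energy at the saddle point, so the barrier should lie above that of an ordinary fragmentation of this type. For the geometry, the forecaster argued that an energy-costing step should have a transition state that looks like the products. It expected C5-C7 to be largely broken there, and it expected H1 to be mostly handed over to O9.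

Now to the calculation, geometry before energy. The saddle point shows 1.68 Å for C7-C8 and 1.45 Å for O9-H1 and 2.01 Å for C5-C7 and 1.05 Å for O1-H1 at the transition state. For reference, the calculation gives C5-C7 measuring 1.51 Å at the reactant end of the path and O1-H1 measuring 0.97 Å. Where is H1, then? For bond orders you need a convention: bond orders are Wiberg bond orders in the IAO basis and charges are IAO charges, at B3LYP-D3(BJ)/def2-SVP. The calculation gives a bond order of 0.62 for O1-H1 at the transition state and a bond order of 0.23 for O9-H1. Among the two carbon-carbon bonds and the hydrogen, at the transition state, C7-C8 is further along than O9-H1, and at the transition state, C5-C7 is further along than O1-H1. Over the whole set, on average the four forming and breaking bonds stand at 46% of their change in bond order at the transition state.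

How high is the climb? A word on bookkeeping: energies are given in electronic energy at M06-2X/def2-TZVP//B3LYP-D3(BJ)/def2-SVP in the gas phase, unless something else is named, and a barrier is counted from the minimum at the reactant end of the path. The calculation gives a barrier of 57.6 kcal/mol in electronic energy above the minimum at the reactant end of the path at M06-2X/def2-TZVP//B3LYP-D3(BJ)/def2-SVP in the gas phase. It also gives a reaction energy of 16.8 kcal/mol in electronic energy between the minima at the two ends of the path at M06-2X/def2-TZVP//B3LYP-D3(BJ)/def2-SVP in the gas phase.

Now go through the items one at a time. On the barrier: the blind forecast of 44.0 kcal/mol for the barrier in electronic energy above the minimum at the reactant end of the path at M06-2X/def2-TZVP//B3LYP-D3(BJ)/def2-SVP in the gas phase came out 13.6 kcal/mol too low. On the breaking carbon-carbon bond: the blind forecast of 2.10 Å for C5-C7 at the transition state came out 0.09 Å too long, which counts as a hit. On the hydrogen and its new oxygen: the forecast of 1.20 Å for O9-H1 came out 0.25 Å too short. On the position of the saddle point: the blind forecast that the transition state would be late does not hold: the saddle point is central.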